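How far is the barrier of `C[C:2](N)(O)[C:1](C)(N)[CH2:7][OH:3]>>C[C:2](N)(O)[CH2:7][C:1](C)(N)[OH:3]` corrected, and which way?

The ring of atoms in which the bonds change is, at the saddle point, a ring of four atoms: C2, C1, O3 and C7. The steps classed with this one are steps that start from one molecule, taken from two public data sets and computed anew; they share one pattern of bonds with it: a carbon-carbon bond forms, a carbon-oxygen bond forms, a carbon-carbon bond breaks and a carbon-oxygen bond breaks. For the class it counts which bonds change and which of them share an atom, nothing else in the molecule; no member has more than 10 non-hydrogen atoms.

Now to the molecules. The reactant is a neutral open-chain molecule built around two directly bonded carbons, C2 and C1, each with four non-hydrogen neighbours. C2 carries a methyl group, an amino group and a hydroxyl group. C1 carries a methyl group, an amino group and the methylene carbon C7. C7 in turn carries O3, the oxygen of a second hydroxyl group.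

Four bonds change in this one step. C2-C1 breaks, and C7-O3 breaks. C2-C7 forms, and C1-O3 forms.

The product, `C[C:2](N)(O)[CH2:7][C:1](C)(N)[OH:3]`, is also a neutral open chain. What is new in it is a methylene bridge: C7 links C2 and C1, which share no bond now, and C1 bears O3 as its hydroxyl group.

The two barriers told here count from the minimum at the reactant end of the path; in this class one molecule passes through the saddle point; all at B3LYP-D3(BJ)/def2-SVP, geometries and harmonic frequencies too, as an ideal gas at 298.15 K and 1 atm. To reach a free energy of activation the electronic barrier is corrected for zero-point energy, for thermal enthalpy and, through minus the temperature times its change, for entropy. For this step the calculation gives 91.3 kcal/mol in electronic energy and 84.4 kcal/mol in free energy: its correction is -6.9 kcal/mol. -4.9 kcal/mol is the median correction over 92 of the class's steps, and -6.5 kcal/mol to -2.4 kcal/mol holds four in five of them; the step told here lies under that range. With only the electronic barrier of a further step in hand: take off 4.9 kcal/mol, keep 2.5 kcal/mol as margin; at least four of five counted steps lay inside. 91.3 kcal/mol less 4.9 kcal/mol leaves 86.4 kcal/mol; computed: 84.4 kcal/mol; the gap, 2.0 kcal/mol, lies inside the margin; the margin is the longer of that range's two sides from the median, so a step beyond the end nearer the median can still lie inside it.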